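I look at the drawing as the forecaster did: `c1(NC(=O)CC)[c:4](OC)[cH:9][cH:1]c(C(Nc2ccc(cc2)N2CCN(C)CC2)=O)c1.F[C:8](F)F>>F[C:8](F)(F)[C@@H:9]1[C:4](=C(C=C(C(Nc2ccc(cc2)N2CCN(C)CC2)=O)[CH:1]1)NC(=O)CC)OC`. The forecaster thought at once of a strongly electrophilic radical. It reasoned that this radical should be pyramidal and very reactive.

The change drawn is an addition of a small carbon radical to a carbon of a six-membered aromatic ring.

I read the structures next. C8 is the carbon of the trifluoromethyl radical. C9 is a ring carbon with one hydrogen. It sits between C1, which also has one hydrogen, and C4, which carries the methoxy group. One bond forms, and that is C9-C8. In the product C9 carries both the hydrogen and the trifluoromethyl group. In the product C1-C9 and C9-C4 are drawn as single bonds. Those are the three bonds I will follow.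

Now the forecaster's line of thought, one step at a time. The forecaster expected the new carbon-carbon bond to be strong enough to pay for much of what the ring gives up. It concluded that the transition state should be early. The forecaster argued that the methoxy group should push electron density onto C9. That position should suit an electrophilic radical. The forecaster reasoned that this polar match should lower the electronic barrier.

Then the forecaster turned to free energy. It judged that entropy should dominate the barrier. Two species becoming one at a standard state of one atmosphere should lose translational and rotational freedom. The forecaster expected the flexible substrate to change this cost only slightly. It reasoned that the entropy cost plus the electronic part should give the whole barrier.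

The forecaster expected the forming C9-C8 bond to stay long at the saddle point. It pictured the radical only beginning to pyramidalise C9.

I commit to those expectations and turn to the numbers. The scale is gas-phase free energy (298 K and 1 atm, low modes treated after Grimme), from the separate molecules. Both energies and geometries are those of OrbMol v2, a neural network potential.

How high is the step? The calculation puts it at a barrier of 15.7 kcal/mol. The blind forecast of 11.0 kcal/mol for the barrier lies 4.7 kcal/mol under the calculated value. The path began from a single starting conformer.

What about the two sides of the step? Here I write down a reaction energy of -5.8 kcal/mol, between the isolated, relaxed molecules of both sides.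

Now the ring. One ring bond beside C9 shows C1-C9 of length 1.39 Å at the reactant end, C1-C9 at 1.42 Å in the transition state and C1-C9 at 1.50 Å at the end of the path. The other ring bond beside C9 shows C9-C4 of length 1.38 Å at the path's start, C9-C4 at 1.41 Å at the saddle point and C9-C4 at 1.50 Å in the path's last minimum.

One bond remains, the new one. The optimised structures have C9-C8 at 1.54 Å at the end of the path and C9-C8 at 2.15 Å in the transition state. The forecast of 2.33 Å for C9-C8 is 0.18 Å longer than the calculated value. The potential mimics ωB97M-V/def2-TZVPD. A fit to DFT on like steps raised the energy of the separated reactants by four tenths of a kcal/mol.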